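`C/[C:6](N)=[N:7]\[CH:4]=[CH:9]\C`

Question: which bonds must be made and broken at C6, N7, C4 and C9 in `C/[C:6](N)=[N:7]\[CH:4]=[CH:9]\C>>C[C:6]1(N)[N:7]=[CH:4][CH:9]1C`, and what becomes of the barrier of this step between two kinds of calculation?

This step is classed by the bonds that change in it: a carbon-carbon bond forms, a carbon-nitrogen single bond becomes a double bond, a carbon-carbon double bond becomes a single bond and a carbon-nitrogen double bond becomes a single bond; the other members are steps that start from one molecule, taken from a public data set and computed anew, that share this pattern. For the class it counts which bonds change and which of them share an atom, nothing else in the molecule; no member has more than 10 non-hydrogen atoms.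

The reactant is an open-chain amidine with a propenyl group on its nitrogen N7. C6 bears a methyl group and an amino group and is double-bonded to N7. N7 is single-bonded to C4, which bears one hydrogen and is double-bonded to C9. C9 bears one hydrogen and a methyl group. C6 and C9 stand at the two ends of this stretch of four atoms, and in the reactant no bond joins them.

C6-C9 forms and joins those two ends. C6-N7 drops to a single bond, C4-C9 drops to a single bond, and C4-N7 rises to a double bond. At the saddle point the reacting atoms form a ring of four atoms.

The product holds a new ring of four atoms, closed by C6-C9, with its one double bond between C4 and N7. C6 now bears the methyl and amino groups beside its two ring bonds, and C9 bears a hydrogen and a methyl group beside its two.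

Counted from the minimum at the reactant end of the path: electronic energies, gas phase, geometries from B3LYP-D3(BJ)/def2-SVP throughout. -1.9 kcal/mol: by so much this step's barrier moves from B3LYP-D3(BJ)/def2-SVP, 41.0 kcal/mol, to ωB97M-V/def2-TZVP, 39.1 kcal/mol. In its class, 289 steps computed alike, the same change comes to -0.8 kcal/mol in the median and to between -3.4 kcal/mol and +0.7 kcal/mol in eight of ten: this step lies inside that span. The class's median move, -0.8 kcal/mol, is smaller than the allowance, so it is the allowance that counts; take the barrier at B3LYP-D3(BJ)/def2-SVP of a next step computed alike and add the median of its class; the barrier at ωB97M-V/def2-TZVP should lie within 2.6 kcal/mol of that: in the class itself that held for eight of ten or more of the steps. This step's own barriers, 41.0 kcal/mol at B3LYP-D3(BJ)/def2-SVP and 39.1 kcal/mol at ωB97M-V/def2-TZVP, differ by 1.9 kcal/mol; the class's median added gives a sum of 40.2 kcal/mol, 1.1 kcal/mol away: within the allowance. This step is itself among the 289 steps counted.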